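Question: how does the isopropyl group of `C[C:6](=O)[N+:9](C)([O-:3])[CH:4](C)C` pass from nitrogen to oxygen to give `C[C:6](=O)[N:9](C)[O:3][CH:4](C)C`, and what does the step cost?

Read the drawn structures. N9 carries a formal positive charge and four substituents: the oxide oxygen O3 with its formal negative charge, a methyl group, the acetyl carbon C6, and the isopropyl carbon C4, which itself bears two methyl groups and one hydrogen. In the product N9 is neutral, keeps its methyl group and C6, and O3 now bridges N9 and C4. So the C4-N9 bond breaks and the C4-O3 bond forms, while O3 stays attached to N9 throughout. The migrating carbon moves between two neighbouring atoms.

How far apart are these atoms when the energy peaks? The reactant starts with C4-N9 at 1.55 Å at the reactant end of the path. The optimised saddle point has 2.02 Å for C4-O3 and 1.93 Å for C4-N9 at the transition state, and the new bond ends as C4-O3 at 1.44 Å at the product end of the path.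

Which of the two bond changes has come further there? For what comes next, the charges are IAO charges and the bond orders are of Wiberg's kind, in the IAO basis, at B3LYP-D3(BJ)/def2-SVP. By that measure, C4-N9 has covered 53% of the way to its product bond order at the transition state, whereas C4-O3 has covered 25% of the way to its product bond order. In the calculation, at the transition state, C4-N9 is further along than C4-O3. As for the location of this point between the two minima, the saddle point is early.

Where does the charge go while C4 is held by both atoms? The migrating carbon begins as C4 with a charge of 0.00 e at the reactant end of the path and becomes C4 with a charge of 0.17 e at the transition state. The nitrogen goes from N9 with a charge of 0.23 e at the reactant end of the path to N9 with a charge of 0.04 e at the transition state. For the oxygen the computed values are O3 with a charge of -0.71 e at the reactant end of the path and O3 with a charge of -0.61 e at the transition state.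

How high is the climb, and where does the step end? A word on convention is needed: energies are given in electronic energy at ωB97M-V/def2-TZVP//B3LYP-D3(BJ)/def2-SVP in the gas phase, unless something else is named, and a barrier is counted from the minimum at the reactant end of the path. The migration is computed to have a barrier of 51.6 kcal/mol in electronic energy above the minimum at the reactant end of the path at ωB97M-V/def2-TZVP//B3LYP-D3(BJ)/def2-SVP in the gas phase. The alkoxy amide product is reached with a reaction energy of -24.1 kcal/mol in electronic energy between the minima at the two ends of the path at ωB97M-V/def2-TZVP//B3LYP-D3(BJ)/def2-SVP in the gas phase.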